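What could the forecaster see? Only the drawn structures, the list of bonds that change, and the question. No energy, no length, no optimised geometry. I start from the same place.

I name the molecules: partner A is `[CH2-:7][N+:1]#[C:5]c1ccc(OC)cc1`, which bears N1, C5 and C7, and partner B is `[CH:6]#[C:2]C`, which bears C2 and C6. In partner A the methoxy-bearing aryl ring hangs on C5. C5 is drawn triply bonded to N1, which carries the formal positive charge. C7 is the methylene end with the formal negative charge. In partner B the methyl group sits on C2, and C6 is the terminal carbon with its one hydrogen. The whole reaction is `COc1ccc([C:5]#[N+:1][CH2-:7])cc1.C[C:2]#[CH:6]>>COc1ccc([C:5]2=[N:1][CH2:7][C:2](C)=[CH:6]2)cc1`. C5-C6 forms. C7-C2 forms. That joins C5, N1, C7, C2 and C6 into a closed loop. The product is `COc1ccc(C2=NCC(C)=C2)cc1`, and its new ring has five members as drawn.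

Now the forecast. The forecaster reasoned that a dipole of this kind is very reactive, so that the intrinsic climb should be easy. It thought the methyl group would make the terminal carbon the more nucleophilic end of the triple bond. It pictured C5 as the electrophilic carbon and C7 as the carbanion-like one, which is probably mistaken, since in a nitrile ylide of this kind the nucleophilic end is usually the nitrile carbon, C5. The forecaster argued that C7 would here be sent to the methyl-bearing carbon, a pairing it judged the dipole's supposed nucleophilic end would dislike. It therefore expected a barrier somewhat above what it thought usual for this dipole. On geometry, the forecaster reasoned from the same picture that C5 and C6 should be the best electronic pair, so that their contact should be the tighter one at the saddle point. It expected C7-C2 to stay more open, since the methyl group would stand in the way. The forecaster thought that both contacts would still be beyond bonding range, so that the saddle point should look like the reactants.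

I go to the geometry. I take the aryl-side contact. The optimised saddle point has C5-C6 at 2.44 Å at the transition state. On this distance, the forecast of 2.25 Å for C5-C6 is 0.19 Å shorter than the calculated value. I move to the methylene side, where the same structure has C7-C2 at 2.50 Å. The forecast of 2.55 Å for C7-C2 is 0.05 Å longer than the calculated value and counts as a hit. For scale I note the ring once closed, with C5-C6 at 1.48 Å at the product end of the path and C7-C2 at 1.51 Å.

How far have the bonds come? I need a convention: charges are IAO charges and bond orders are Wiberg bond orders in the IAO basis, at B3LYP-D3(BJ)/def2-SVP. With that fixed, the bond order of C5-C6 at the transition state, 0.22, and that of C7-C2, 0.20, are about the same. The triple bond of partner B shows a bond order of 2.64 for C6-C2 at the transition state. On average the two forming bonds stand at 19% of their change in bond order. Where on the path does that put the saddle point? The blind forecast that the transition state would be early holds: the saddle point is early.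

What does each partner pay to get there? I need an energy convention now: energies are given in electronic energy at M06-2X/def2-TZVP//B3LYP-D3(BJ)/def2-SVP in the gas phase, unless something else is named, and a barrier is counted from the complex of the two partners. The bending bill comes next: the electronic distortion energy of partner B at B3LYP-D3(BJ)/def2-SVP in the gas phase, 7.1 kcal/mol, is smaller than that of partner A, 10.2 kcal/mol. Against that stands an electronic interaction energy of -9.4 kcal/mol between the two distorted partners at the transition state at B3LYP-D3(BJ)/def2-SVP in the gas phase.

I turn to the product side of the path. The calculation finds a reaction energy in electronic energy between the minima at the two ends of the path at M06-2X/def2-TZVP//B3LYP-D3(BJ)/def2-SVP in the gas phase that comes to -87.4 kcal/mol.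

Last question: how high is the climb? I commit to the one number that counts here. Computed, it is a barrier of 13.7 kcal/mol in electronic energy above the complex of the two partners at M06-2X/def2-TZVP//B3LYP-D3(BJ)/def2-SVP in the gas phase. Set beside it, the blind forecast of 11.0 kcal/mol for the barrier in electronic energy above the complex of the two partners at M06-2X/def2-TZVP//B3LYP-D3(BJ)/def2-SVP in the gas phase lies 2.7 kcal/mol under the calculated value.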